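The step in question is `O=[N+]([O-])c1cccc([C:10]([CH:7]=[C:3]=[O:4])=[O:1])c1.C[C:9]#[CH:6]>>C[c:9]1[o:1][c:10](-c2cccc([N+](=O)[O-])c2)[cH:7][c:3](=[O:4])[cH:6]1`. The step drawn here, read from left to right, is a [4+2] cycloaddition of an alpha-oxoketene with an alkyne to a 4H-pyran-4-one. Two bonds have to be made, O1-C9 and C3-C6, and none has to be broken outright; the remaining changes lie in bonds that stay in place with a new order. The first reactant, `[O:4]=[C:3]=[CH:7][C:10](=[O:1])c1cccc([N+](=O)[O-])c1`, is the alpha-oxoketene: C3 is double-bonded to O4 and to C7, C7 bears one hydrogen and is joined by a single bond to C10, and C10 is a ketone carbon, double-bonded to O1. The remaining substituent on C10 is a benzene ring. That ring carries a nitro group meta to C10, drawn with a formal positive charge on nitrogen and a formal negative charge on one oxygen; no bond of the benzene ring or the nitro group changes in this step. The second reactant, `[CH:6]#[C:9]C`, is propyne: C9 and C6 are joined by a triple bond, C9 bears the methyl group and C6 bears a hydrogen. The chain O1, C10, C7, C3 presents its two ends to the two ends of the alkyne, with O1 meeting the methyl-bearing C9 and C3 meeting the hydrogen-bearing C6. O1-C9 forms and C3-C6 forms. C10-C7 rises to a double bond, O1-C10 drops to a single bond, C7-C3 drops to a single bond and C9-C6 drops to a double bond. The product, `C[c:9]1[cH:6][c:3](=[O:4])[cH:7][c:10](-c2cccc([N+](=O)[O-])c2)[o:1]1`, has a new six-membered ring with O1 as its ring oxygen; C9 bears the methyl group, C10 the nitrophenyl group, and C3 bears O4 outside the ring. Counted from the separated molecules: electronic energies, gas phase, geometries from B3LYP-D3(BJ)/def2-SVP throughout. The barrier of this step: 11.8 kcal/mol at B3LYP-D3(BJ)/def2-SVP; 15.0 kcal/mol at B3LYP-D3(BJ)/def2-TZVP; the move, +3.2 kcal/mol. Among the 47 steps of its class computed alike the median move is +3.4 kcal/mol; between +2.9 kcal/mol and +4.1 kcal/mol lie eight of ten: this step lies inside that span. For a next step of this class computed alike: add the class's median to the barrier at B3LYP-D3(BJ)/def2-SVP and allow for 0.7 kcal/mol: so near the sum came to the barrier at B3LYP-D3(BJ)/def2-TZVP in eight of ten or more of these steps. Held against this step: the sum, 15.2 kcal/mol, lies 0.2 kcal/mol from the barrier at B3LYP-D3(BJ)/def2-TZVP, 15.0 kcal/mol: inside the allowance.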